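What the forecaster had: the structures, the bonds that change, the level and the medium. What it lacked: every number of the calculation. The step as drawn is `COc1cc[n:1]cc1.Fc1ccc([CH2:6][Cl:8])cc1>>COc1cc[n+:1]([CH2:6]c2ccc(F)cc2)cc1.[Cl-:8]`.

The step drawn here, read from left to right, is a Menshutkin-type alkylation of an azine at nitrogen by an alkyl halide.

Partner A is `COc1cc[n:1]cc1`, which bears N1, and partner B is `Fc1ccc([CH2:6][Cl:8])cc1`, which bears C6 and Cl8. Partner A is a six-membered ring with one ring nitrogen, and a methoxy group stands para to that nitrogen. Partner B has a benzene ring with fluorine para to a methylene carbon, and that carbon carries the chlorine. In the labels, the ring nitrogen is N1, the methylene carbon is C6 and the chlorine is Cl8. N1-C6 forms and C6-Cl8 breaks. On the right of the arrow N1 carries a formal positive charge, and Cl8 stands alone as chloride.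

Now the reasoning from the structures alone. The forecaster reasoned from a reference barrier for the parent pair, with neither the methoxy group nor the fluorine. It thought that the methoxy group would feed electron density into the ring and make N1 a better nucleophile. That gain should trim the reference barrier slightly. The forecaster judged that the fluorine would have a small net effect. C6 should suit backside attack because the neighbouring ring would delocalize the partial positive charge there. The forecaster expected a neutral complex to pass into an ion pair with charge building along the path. It reasoned that the medium would stabilize the transition state on that account. The forecaster concluded that the barrier should land just under the reference value.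

For the geometry the forecaster reasoned that the ion pair would lie above the neutral complex in this medium. C6-Cl8 should be stretched well past its starting length at the saddle point. N1-C6 should still be longer there than its final bond. Both bonds should be partly changed at that point. The forecaster concluded that the transition state should be central.

Now to the calculation. The path has a single stage, and its saddle point carries a single imaginary frequency of 347i cm-1.

The breaking bond comes next. The optimised structures give a C6-Cl8 distance of 1.86 Å at the reactant end of the path and a C6-Cl8 distance of 2.35 Å at the transition state. The forecast of 2.35 Å for C6-Cl8 was exactly right, which counts as a hit.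

For the forming bond the calculation has an N1-C6 distance of 2.31 Å and an N1-C6 distance of 1.49 Å at the product end of the path. As for that distance, the blind forecast of 2.10 Å for N1-C6 at the transition state was 0.21 Å too short.

Energies now. Energies are given in free energy (harmonic, 1 M) at B3LYP-D3(BJ)/ma-def2-SVP (with p functions on hydrogen) in a conductor-like polarizable continuum model of acetonitrile, unless something else is named, and a barrier is counted from the complex of the two partners; the geometries were optimised in that medium too. The orbitals of the two partners come in here as well: the calculation places the HOMO of partner A at -7.1 eV at B3LYP-D3(BJ)/ma-def2-SVP (with p functions on hydrogen) and the LUMO of partner B at -1.2 eV at B3LYP-D3(BJ)/ma-def2-SVP (with p functions on hydrogen). The gap from the HOMO of partner A to the LUMO of partner B at B3LYP-D3(BJ)/ma-def2-SVP (with p functions on hydrogen), 5.8 eV, is smaller than the gap from the HOMO of partner B to the LUMO of partner A at B3LYP-D3(BJ)/ma-def2-SVP (with p functions on hydrogen), 6.3 eV.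

End to end, the path has a reaction energy of -19.5 kcal/mol in free energy (harmonic, 1 M) between the minima at the two ends of the path at B3LYP-D3(BJ)/ma-def2-SVP (with p functions on hydrogen) in a conductor-like polarizable continuum model of acetonitrile. The forecaster's guess that the ion pair would lie above the neutral complex does not hold at this level.

Splitting the saddle point into its two partners, the electronic distortion energy of partner B at B3LYP-D3(BJ)/ma-def2-SVP (with p functions on hydrogen) in a conductor-like polarizable continuum model of acetonitrile, 13.4 kcal/mol, is larger than that of partner A, 0.2 kcal/mol. Between those two partners the calculation has an electronic interaction energy of -7.0 kcal/mol between the two distorted partners at the transition state at B3LYP-D3(BJ)/ma-def2-SVP (with p functions on hydrogen) in a conductor-like polarizable continuum model of acetonitrile.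

Back to free energy, the calculation reaches a barrier of 21.3 kcal/mol in free energy (harmonic, 1 M) above the complex of the two partners at M06-2X/def2-TZVP//B3LYP-D3(BJ)/ma-def2-SVP (with p functions on hydrogen) in a conductor-like polarizable continuum model of acetonitrile. Next comes a barrier of 17.9 kcal/mol in free energy (harmonic, 1 M) above the complex of the two partners at PBE0-D3(BJ)/def2-TZVP//B3LYP-D3(BJ)/ma-def2-SVP (with p functions on hydrogen) in a conductor-like polarizable continuum model of acetonitrile. Next again stands a barrier of 14.9 kcal/mol in free energy (harmonic, 1 M) above the complex of the two partners at B3LYP-D3(BJ)/def2-TZVP//B3LYP-D3(BJ)/ma-def2-SVP (with p functions on hydrogen) in a conductor-like polarizable continuum model of acetonitrile. The barrier to carry forward is a barrier of 13.5 kcal/mol in free energy (harmonic, 1 M) above the complex of the two partners at B3LYP-D3(BJ)/ma-def2-SVP (with p functions on hydrogen) in a conductor-like polarizable continuum model of acetonitrile. The blind forecast of 21.0 kcal/mol for the barrier in free energy (harmonic, 1 M) above the complex of the two partners at B3LYP-D3(BJ)/ma-def2-SVP (with p functions on hydrogen) in a conductor-like polarizable continuum model of acetonitrile was 7.5 kcal/mol too high.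

Last question: how far have the two bonds come at the saddle point? Charges are IAO charges and bond orders are Wiberg bond orders in the IAO basis. The saddle point has N1-C6 with a bond order of 0.22 at the transition state and C6-Cl8 with a bond order of 0.45. N1-C6 has covered 24% of the way to its product bond order, and C6-Cl8 has covered 51% of the way to its product bond order. The two forming and breaking bonds have made 38% of their change in bond order on average, with a synchronicity of 0.64 at the transition state. On the look of the saddle point, the blind forecast that the transition state would be central does not hold: this is an early transition state.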